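Let us put the reactant on the board, `C[O:7]/[C:8](O)=[C:1](/N)[C:2]#N`, and read it before we ask for any energy. C8 and C1 are joined by a double bond. C8 carries two oxygens: the methoxy oxygen O7 and a hydroxyl group. C1 carries an amino group and the cyano group, whose carbon is C2. On the product side we have `C[O:7][C:2]#N` and `N[C:1]#[C:8]O`.

What has to happen to the bonds? The methoxy oxygen ends up on the cyano carbon, so O7-C2 forms. The cyano group leaves its old neighbour, so C1-C2 breaks, and the methoxy group leaves its own carbon, so C8-O7 breaks. What stays behind is the pair C8 and C1, still holding the hydroxyl and the amino group, now drawn with a triple bond between them. Trace the reacting atoms round, O7, C8, C1, C2 and back to O7, and at the saddle point they form a ring of four atoms. One molecule becomes two fragments in the same step.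

Now we need energies, and we must say how we count them: the level is B3LYP-D3(BJ)/def2-SVP in the gas phase and the energies are given in electronic energy, unless something else is named; a barrier is counted from the minimum at the reactant end of the path. The saddle point and the minima on both sides of it were optimised there, and every other level is a single point on those geometries.

Here is what stays open for us. How high is the barrier of this step? What does the number do when the dispersion term is left away? What does it do at each of the two levels with the other basis set?

We take the shifts one at a time, starting with the nearest relative of the geometry's own level: set against B3LYP-D3(BJ)/def2-SVP, B3LYP/def2-SVP//B3LYP-D3(BJ)/def2-SVP moves the barrier, counted from the minimum at the reactant end of the path, by 0.4 kcal/mol, which counts as about the same, both in electronic energy in the gas phase. Next on the board, set against B3LYP-D3(BJ)/def2-SVP, M06-2X/def2-TZVP//B3LYP-D3(BJ)/def2-SVP raises the barrier, counted from the minimum at the reactant end of the path, by 10.9 kcal/mol, both in electronic energy in the gas phase. For the remaining level, set against B3LYP-D3(BJ)/def2-SVP, ωB97M-V/def2-TZVP//B3LYP-D3(BJ)/def2-SVP raises the barrier, counted from the minimum at the reactant end of the path, by 5.9 kcal/mol, both in electronic energy in the gas phase.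

With the shifts written down, we can set the barriers themselves beside them, in the same order of levels: on the geometries optimised at B3LYP-D3(BJ)/def2-SVP, the saddle point's and those of the minima on both sides, the barrier in electronic energy above the minimum at the reactant end of the path in the gas phase comes to 85.8 kcal/mol at B3LYP-D3(BJ)/def2-SVP, 85.4 kcal/mol at B3LYP/def2-SVP, 96.7 kcal/mol at M06-2X/def2-TZVP and 91.7 kcal/mol at ωB97M-V/def2-TZVP.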